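The forecaster could see the drawing of reactant and product, the bonds that change, the level and the medium. It could see no number of the calculation: no energy, no length, no bond order.

The reaction as drawn is `O=[C:8]1[CH:2]=[C:7](C(F)(F)F)[C@@H:5]1C1OCCO1>>O=[C:8]=[CH:2]/[C:7](C(F)(F)F)=[CH:5]\C1OCCO1`.

As drawn, from left to right, this step is an electrocyclic ring opening of a cyclobutenone to a vinylketene.

The reactant holds a four-membered carbon ring that carries a carbonyl oxygen, a trifluoromethyl group and a dioxolane ring. C8 is the carbonyl carbon, C7 bears the trifluoromethyl group and C5 bears the dioxolane ring, while C2 and C7 share the double bond of the ring. C8-C5 breaks, C8-C2 rises to a double bond, C7-C5 rises to a double bond and C2-C7 drops to a single bond. In the product, an open chain runs from the oxygen through C8, C2 and C7 to C5.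

What barrier would someone expect who has only this drawing? The forecaster reasoned that the opening should be easier than that of a plain cyclobutene because the carbonyl group should lower the energy of the developing ketene. From that it would commit to a single figure for the free-energy barrier.

How far should C8-C5 stretch at the transition state? The forecaster reasoned that the saddle point would come once this bond had stretched past its normal length and the ring had yet to flatten completely. It guessed a single distance for C8-C5.

What should the transition state look like? The forecaster judged the step to be roughly thermoneutral, since the opening would give up the small ring while trading a single bond for a cumulated double bond. It concluded that the transition state should be central, and it expected neither a reactant-like nor a product-like structure.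

Now the calculation, and first the height of the climb. Unless something else is named, an energy here is a free energy (harmonic, 1 M) at PBE0-D3(BJ)/def2-TZVP on geometries from B3LYP-D3(BJ)/def2-SVP in the gas phase, and a barrier is counted from the minimum at the reactant end of the path. The path has a single stage. The calculation gives a barrier of 26.3 kcal/mol in free energy (harmonic, 1 M) above the minimum at the reactant end of the path at PBE0-D3(BJ)/def2-TZVP//B3LYP-D3(BJ)/def2-SVP in the gas phase. The blind forecast of 27.0 kcal/mol for the barrier in free energy (harmonic, 1 M) above the minimum at the reactant end of the path at PBE0-D3(BJ)/def2-TZVP//B3LYP-D3(BJ)/def2-SVP in the gas phase was 0.7 kcal/mol too high, which counts as a hit. Next comes a reaction energy in free energy (harmonic, 1 M) between the minima at the two ends of the path at PBE0-D3(BJ)/def2-TZVP//B3LYP-D3(BJ)/def2-SVP in the gas phase that comes to -3.6 kcal/mol.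

How far does the breaking bond stretch on the way up? The optimised structures have C8-C5 at 1.57 Å at the reactant end of the path and C8-C5 at 2.15 Å at the transition state. The forecast of 2.12 Å for C8-C5 was 0.03 Å too short, which counts as a hit.

What happens to the charge on the two atoms of that bond? The bond orders are of Wiberg's kind, in the IAO basis and the charges are IAO charges, at B3LYP-D3(BJ)/def2-SVP. The calculation puts 0.39 e on C8 at the reactant end of the path and 0.43 e on C8 at the transition state. The other atom of the breaking bond has -0.17 e on C5 at the reactant end of the path and -0.26 e on C5 at the transition state.

How far have the bonds come at the saddle point? The breaking bond stands at a C8-C5 bond order of 0.39. C8-C5 has made 61% of its change in bond order. The bonds that stay in the chain show a C8-C2 bond order of 1.31, a C7-C5 bond order of 1.32 and a C2-C7 bond order of 1.42. The blind forecast that the transition state would be central does not hold: this is a late transition state.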